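`CO[C:4]([O:1][CH2:7][C:9]([Si](C)(C)C)=[CH2:6])=[S:5]>>CO[C:4](=[O:1])[S:5][CH2:6][C:9]([Si](C)(C)C)=[CH2:7]`

`CO[C:4]([O:1][CH2:7][C:9](c1ccccc1)=[CH2:6])=[S:5]>>CO[C:4](=[O:1])[S:5][CH2:6][C:9](c1ccccc1)=[CH2:7]`

Taken from left to right as drawn, each of the two reactions is a [3,3] rearrangement of an O-allylic thiono compound to the S-allylic thiolo compound, drawn as one step.

Both reactions share one frame: a methoxy group stays on C4 on each side of the arrow, and C9 is the middle carbon of the three-carbon unit C7, C9, C6. On the left-hand side of the trimethylsilyl member and of the phenyl member, S5 is double-bonded to C4, O1 links C4 to C7, and the carbon-carbon double bond lies between C9 and C6. The right-hand side of each reaction is an isomer of its left-hand side, with sulfur in place of oxygen on the three-carbon unit. The bond S5-C6 is new there, and O1-C7 is gone. C4-O1 rises to a double bond and S5-C4 drops to a single bond. C7-C9 rises to a double bond and C9-C6 drops to a single bond. The one group changed is the substituent on C9: trimethylsilyl in the trimethylsilyl member, bound through silicon, and phenyl in the phenyl member, bound through a ring carbon. It sits on C9 on both sides, an atom whose bonds to C6 and C7 change, and C9 has no bond to O1 or S5 on either side.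

One definition serves both members: right-hand side less left-hand side, taken between the reactant and the product, each at its lowest located minimum; only the level changes; the reaction energies stay electronic and in the gas phase; reaction energies are ranked with their signs, the more negative being the lower, and not ranked at 1.0 kcal/mol or less apart; the four numbers rest on the structures optimised at B3LYP-D3(BJ)/def2-SVP. At B3LYP-D3(BJ)/def2-SVP the reaction energy of the trimethylsilyl member is -14.2 kcal/mol and that of the phenyl member -15.0 kcal/mol; the two differ by 0.8 kcal/mol: too close to call. For the reaction energy at ωB97M-V/def2-TZVP the calculation returns -14.8 kcal/mol for the trimethylsilyl member and -16.6 kcal/mol for the phenyl member; the two differ by 1.8 kcal/mol, with the phenyl member the lower. The difference, the phenyl member's reaction energy less the trimethylsilyl member's, is itself a reaction energy: that of a formal exchange, the phenyl member's reaction run forwards and the trimethylsilyl member's run backwards. As the level changes, the trimethylsilyl member's reaction energy shifts by -0.6 kcal/mol, the phenyl member's by -1.6 kcal/mol; the difference reads -0.8 kcal/mol at B3LYP-D3(BJ)/def2-SVP and -1.8 kcal/mol at ωB97M-V/def2-TZVP and so changes by 1.0 kcal/mol. The count for this class covers 143 pairs built from 121 reactions: one reaction energy shifts by 1.5 kcal/mol and a pair's difference by 0.4 kcal/mol (median sizes); in eight pairs out of ten the difference changes by 0.7 kcal/mol at most; of 64 pairs with a lower member at B3LYP-D3(BJ)/def2-SVP, that member is still the lower at ωB97M-V/def2-TZVP in 50, the other one in none, and the call is too close in 14; the pairs counted for the class include this pair. In the case of one more pair from this class, take the difference at ωB97M-V/def2-TZVP to be its value at B3LYP-D3(BJ)/def2-SVP: within 0.7 kcal/mol of that value eight times out of ten; the ranking is kept in 50 of 64 ranked pairs; one reaction energy alone shifts by 1.5 kcal/mol in the median, at least double the 0.4 kcal/mol of a difference; the counts compare one setting with the other and give no verdict on either level. The rule, applied to this pair, misses by 1.0 kcal/mol, outside the 0.7 kcal/mol allowed; no ranking can be given at B3LYP-D3(BJ)/def2-SVP; at ωB97M-V/def2-TZVP the phenyl member is the lower.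

How often such an estimate holds was counted on some computed cases of the class; for further cases it may hold less often.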